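What the forecaster could see was the pair of drawn reactants, `[H]/[N:6]=[C:4]1/CO1` and `N[NH:3][CH2:7][CH3:2]`, the two products `N[NH:3][C:4]1([NH2:6])CO1` and `[CH2:2]=[CH2:7]`, and the bonds that change. What it could not see was any length, bond order or energy. The drawings themselves say this much. In the reactants, C4 sits in a three-membered ring with an oxygen atom and a methylene group and carries the imine nitrogen N6 outside that ring. N3 bears an amino group and the ethyl group made of C7 and C2, and H2 is one of the hydrogens on C2. In the products, N3-C4 forms and N6-H2 forms, C2-H2 breaks and C7-N3 breaks, and C2 and C7 are the two carbons of ethylene. The six reacting atoms make a ring at the saddle point.

The forecaster reasoned that giving up a saturated carbon-nitrogen bond and a carbon-hydrogen bond would be only partly repaid at the transition state by the two new bonds. It argued that the hydrogen would have to sit between two heavy atoms at an awkward angle, and that the breaking bonds would be stretched before the new ones had strength. To the forecaster, the oxygen-bearing small ring should make C4 a willing acceptor for N3, and the neighbouring amino group should make N3 a somewhat better nucleophile. It expected both effects to take something off the cost, but it expected the barrier to stay high. The forecaster thought that bond breaking would be fairly advanced, and it therefore guessed stretched values for both breaking bonds. It judged that neither the breaking nor the forming bonds would be close to their final states, so it expected a central transition state.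

The saddle point and the energies are the RGD1 data set's: electronic energies at B3LYP-D3/TZVP in the gas phase, each side as the set optimised it, each molecule on its own. The set assigned the saddle point to this reaction with a trained classifier and reports no path followed from it at a DFT level. Bond orders (Wiberg, IAO basis) and IAO charges are ours, at B3LYP-D3(BJ)/def2-SVP on the set's geometries.

The geometry comes before the energies. For the hydrogen being handed over, the optimised saddle point has C2-H2 at 1.45 Å at the transition state and N6-H2 at 1.29 Å. On the carbon side of that transfer: the forecast of 1.35 Å for C2-H2 was 0.10 Å too short, which counts as a hit. The other breaking bond appears as C7-N3 at 1.73 Å, opposite N3-C4 at 1.49 Å. The forecast of 2.05 Å for C7-N3 was 0.32 Å too long.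

The bond orders give each bond's share of its change. For the two bonds to nitrogen N3, N3-C4 has made 87% of its change in bond order, and C7-N3 has made 34% of its change in bond order. N3-C4 is thus closer to its final state than the forecaster expected. For the two bonds to H2, N6-H2 has made 52% of its change in bond order, and C2-H2 has made 55% of its change in bond order. With N3-C4 well ahead of both breaking bonds, the guess that they would be stretched before the new bonds had strength does not hold. Over the whole set, the four forming and breaking bonds have made 57% of their change in bond order on average. As to where the saddle point lies between the two sides, the blind forecast that the transition state would be central holds: this is a central transition state.

The energies remain. The calculation finds a reaction energy of -1.7 kcal/mol. For the back reaction there is a reverse barrier of 47.1 kcal/mol above the separate products. In the forward direction the saddle point stands as a 45.4 kcal/mol barrier above the separate reactants. For this height, the blind forecast of 45.0 kcal/mol for the barrier was 0.4 kcal/mol too low, which counts as a hit.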